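Question: for the cycloaddition `C/[CH:7]=[CH:6]/[CH:5]=[CH:4]/Cl.NC(=O)[CH:1]=[CH2:8]>>C[C@H:7]1[CH:6]=[CH:5][C@@H:4](Cl)[CH2:8][C@H:1]1C(N)=O`, how high is the barrier at each level of theory applied to it?

Answer. Two bonds have to be made: C7-C1 forms and C4-C8 forms. No bond is broken outright. Reading the drawn structures, C7-C6 drops to a single bond, C5-C4 drops to a single bond, C1-C8 drops to a single bond, and C6-C5 rises to a double bond. The diene `C/[CH:7]=[CH:6]/[CH:5]=[CH:4]/Cl` carries a methyl group on C7 and a chlorine on C4. The alkene `[CH2:8]=[CH:1]C(N)=O` carries the primary amide group on C1, and C8 is its methylene end. In the product `C[C@H:7]1[CH:6]=[CH:5][C@@H:4](Cl)[CH2:8][C@H:1]1C(N)=O` the methyl-bearing C7 is joined to the amide-bearing C1, and the chlorine-bearing C4 is joined to C8, so a cyclohexene results. At the saddle point the reacting atoms form a ring of six atoms, the diene is s-cis and the approach is endo.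

The saddle point and the minima on both sides were optimised at B3LYP-D3(BJ)/def2-SVP in the gas phase; every other level named below is a single point on those geometries. What is open is this: how high does the saddle point stand at the geometry's own level, what do the other levels give for it, and by how much does each one differ from the geometry's own level?

A convention comes ahead of the energies: what follows is electronic energy at B3LYP-D3(BJ)/def2-SVP in the gas phase wherever nothing else is named, with each barrier counted from the separated molecules.

The geometry's own level yields a 10.6 kcal/mol barrier in electronic energy above the separated molecules at B3LYP-D3(BJ)/def2-SVP in the gas phase. With the dispersion term left out, the same step has a 22.3 kcal/mol barrier in electronic energy above the separated molecules at B3LYP/def2-SVP//B3LYP-D3(BJ)/def2-SVP in the gas phase. With the second basis set in place, the calculation finds a 15.1 kcal/mol barrier in electronic energy above the separated molecules at B3LYP-D3(BJ)/def2-TZVP//B3LYP-D3(BJ)/def2-SVP in the gas phase. The next level in the series assigns the step a 12.6 kcal/mol barrier in electronic energy above the separated molecules at PBE0-D3(BJ)/def2-TZVP//B3LYP-D3(BJ)/def2-SVP in the gas phase. The remaining level returns a 17.5 kcal/mol barrier in electronic energy above the separated molecules at ωB97M-V/def2-TZVP//B3LYP-D3(BJ)/def2-SVP in the gas phase.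

The reaction energies are taken in the same order of levels. The geometry's own level has a reaction energy of -43.7 kcal/mol in electronic energy between the separate, relaxed molecules of the two sides at B3LYP-D3(BJ)/def2-SVP in the gas phase. Next stands a reaction energy of -31.7 kcal/mol in electronic energy between the separate, relaxed molecules of the two sides at B3LYP/def2-SVP//B3LYP-D3(BJ)/def2-SVP in the gas phase. Then comes a reaction energy of -35.1 kcal/mol in electronic energy between the separate, relaxed molecules of the two sides at B3LYP-D3(BJ)/def2-TZVP//B3LYP-D3(BJ)/def2-SVP in the gas phase. The fourth entry is a reaction energy of -45.3 kcal/mol in electronic energy between the separate, relaxed molecules of the two sides at PBE0-D3(BJ)/def2-TZVP//B3LYP-D3(BJ)/def2-SVP in the gas phase. The series closes with a reaction energy of -43.7 kcal/mol in electronic energy between the separate, relaxed molecules of the two sides at ωB97M-V/def2-TZVP//B3LYP-D3(BJ)/def2-SVP in the gas phase.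

Now the shifts of the barrier. As for the dispersion term, at B3LYP-D3(BJ)/def2-SVP, in electronic energy, the D3(BJ) dispersion term lowers the barrier, counted from the separated molecules, by 11.7 kcal/mol. Set against B3LYP-D3(BJ)/def2-SVP, B3LYP-D3(BJ)/def2-TZVP//B3LYP-D3(BJ)/def2-SVP raises the barrier, counted from the separated molecules, by 4.5 kcal/mol, both in electronic energy in the gas phase. Set against B3LYP-D3(BJ)/def2-SVP, PBE0-D3(BJ)/def2-TZVP//B3LYP-D3(BJ)/def2-SVP raises the barrier, counted from the separated molecules, by 2.0 kcal/mol, both in electronic energy in the gas phase. Set against B3LYP-D3(BJ)/def2-SVP, ωB97M-V/def2-TZVP//B3LYP-D3(BJ)/def2-SVP raises the barrier, counted from the separated molecules, by 6.9 kcal/mol, both in electronic energy in the gas phase.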